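Look at what sits on the reacting atoms: `C/[CH:9]=[N+:4](/C)[O-:3].CC(C)OC[C:5]#[CH:7]>>CC(C)OC[C:5]1=[CH:7][O:3][N:4](C)[C@H:9]1C`. On the left, C9 carries a methyl group and one hydrogen, N4 carries a methyl group and the formal positive charge, and O3 carries the formal negative charge. On the other partner, C7 is the terminal alkyne carbon with its hydrogen, and C5 carries a methylene group that leads through an ether oxygen to an isopropyl group.

The step drawn here, read from left to right, is a 1,3-dipolar cycloaddition of a nitrone to an alkyne.

Two bonds form: C9-C5, which joins the carbon bearing the methyl group to the substituted alkyne carbon, and O3-C7, which joins the oxygen to the terminal alkyne carbon. C9-N4 drops to a single bond, and C5-C7 is drawn triple on the left and double on the right. The product holds a five-membered ring of C5, C7, O3, N4 and C9. At the saddle point the reacting atoms form a ring of five atoms.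

The saddle point and the minima on both sides were optimised at B3LYP-D3(BJ)/def2-SVP, in gas phase. Each of the other levels below is a single point on those structures. Two things are open. How high is the barrier at the level of the geometry? And what do the other levels give for the barrier and the reaction energy on those structures?

Energies are given in electronic energy at B3LYP-D3(BJ)/def2-SVP in the gas phase and a barrier is counted from the separated molecules, unless something else is named. The calculation gives a barrier of 7.3 kcal/mol at B3LYP-D3(BJ)/def2-SVP in the gas phase, in electronic energy, above the separated molecules. The drawn step comes with a reaction energy of -50.3 kcal/mol at B3LYP-D3(BJ)/def2-SVP in the gas phase, in electronic energy, between the separate, relaxed molecules of the two sides.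

Now the single points, one level after another. The first of them gives a barrier of 14.0 kcal/mol at M06-2X/def2-TZVP//B3LYP-D3(BJ)/def2-SVP in the gas phase, in electronic energy, above the separated molecules. Beside that barrier stands a reaction energy of -47.1 kcal/mol at M06-2X/def2-TZVP//B3LYP-D3(BJ)/def2-SVP in the gas phase, in electronic energy, between the separate, relaxed molecules of the two sides. In electronic energy in the gas phase, the change from B3LYP-D3(BJ)/def2-SVP to M06-2X/def2-TZVP//B3LYP-D3(BJ)/def2-SVP raises the barrier, counted from the separated molecules, by 6.7 kcal/mol.

The second single point comes out with a barrier of 11.0 kcal/mol at PBE0-D3(BJ)/def2-TZVP//B3LYP-D3(BJ)/def2-SVP in the gas phase, in electronic energy, above the separated molecules. For the step as a whole it has a reaction energy of -51.2 kcal/mol at PBE0-D3(BJ)/def2-TZVP//B3LYP-D3(BJ)/def2-SVP in the gas phase, in electronic energy, between the separate, relaxed molecules of the two sides. In electronic energy in the gas phase, the change from B3LYP-D3(BJ)/def2-SVP to PBE0-D3(BJ)/def2-TZVP//B3LYP-D3(BJ)/def2-SVP raises the barrier, counted from the separated molecules, by 3.7 kcal/mol.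

That leaves the third single point, with a barrier of 9.6 kcal/mol at ωB97X-D/def2-SVP//B3LYP-D3(BJ)/def2-SVP in the gas phase, in electronic energy, above the separated molecules. Its figure for the whole step is a reaction energy of -55.5 kcal/mol at ωB97X-D/def2-SVP//B3LYP-D3(BJ)/def2-SVP in the gas phase, in electronic energy, between the separate, relaxed molecules of the two sides. In electronic energy in the gas phase, the change from B3LYP-D3(BJ)/def2-SVP to ωB97X-D/def2-SVP//B3LYP-D3(BJ)/def2-SVP raises the barrier, counted from the separated molecules, by 2.3 kcal/mol.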